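The bonds to be made and broken in this step are named by the atom labels of the reaction `CN(C)C(=O)[C:4](C)=[CH2:9].C[C:2](=[O:1])[O:3][OH:5]>>CN(C)C(=O)[C@@:4]1(C)[CH2:9][O:5]1.C[C:2]([OH:1])=[O:3]`. As drawn, from left to right, this step is an epoxidation of an alkene by a peracid (the Prilezhaev reaction). Two molecules stand on the left. The alkene `[CH2:9]=[C:4](C)C(=O)N(C)C` has its carbon-carbon double bond between C4 and C9. C9 is a methylene end and carries two hydrogens. C4 carries no hydrogen: it bears a methyl group and the carbonyl carbon of a dimethylamide group, so that carbonyl stands directly next to the double bond, and the nitrogen with its two methyl groups stands one atom further out. The peracid `C[C:2](=[O:1])[O:3][OH:5]` is peracetic acid. Its C2 bears a methyl group, a doubly bonded O1 and a singly bonded O3. O3 is joined to O5, and O5 carries H5, the one acidic hydrogen of the molecule.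

Three bonds form: C9-O5, C4-O5 and H5-O1. Two bonds break: O5-H5 and O5-O3. Of the remaining changes, C9-C4 drops to a single bond, C2-O1 drops to a single bond, and O3-C2 rises to a double bond. All eight changes belong to the same step. O5 thus leaves O3 and ends up bonded to both carbons of the alkene, while H5 leaves O5 and ends up on O1.

Two molecules stand on the right. The epoxide `CN(C)C(=O)[C@@:4]1(C)[CH2:9][O:5]1` contains a three-membered ring of C4, C9 and O5. In it C9 remains a methylene carbon, and C4 keeps its methyl group and its dimethylamide group. C4 now carries four different groups and is drawn as a stereocentre. The other product, `C[C:2](=[O:3])[OH:1]`, is acetic acid. Its C2 still bears the methyl group, but the roles of the two oxygens have changed places: O3, once in the peroxide link, is now the carbonyl oxygen, and O1, once the carbonyl oxygen, is now the hydroxyl oxygen and carries the former H5. Energies are electronic, at B3LYP-D3(BJ)/def2-SVP in the gas phase, counted from the complex of the two partners; how far a bond has come means the share made of its change in Wiberg bond order between the path's two ends. The step has a barrier of 17.4 kcal/mol and a reaction energy of -58.1 kcal/mol. The saddle point in numbers: C9-O5 1.98 Å (bond order 0.36), C4-O5 2.26 Å (bond order 0.21), H5-O1 1.63 Å (bond order 0.15), O5-H5 1.01 Å (bond order 0.71) and O5-O3 1.83 Å (bond order 0.52). The 120 steps of its class, computed alike, have a median of 28% for how far the several forming and breaking bonds have come at the saddle point, and eight of ten lie between 23% and 32%; here it is 26% on the mean: this step lies inside that span. Up to a reaction energy of -52.6 kcal/mol, their median, these steps make up the more downhill half, with saddle points at a median of 27%; the other half at 29%: in this class the bonds have come less far at the saddle points of the more downhill steps; this step is of the more downhill half. Its class beside two others computed alike, in the order of their median reaction energies; each gives that median and the median of how far the bonds have come at the saddle points: this step's own class, 120 steps: -52.6 kcal/mol, 28%; 90 steps of the kind a Wolff rearrangement: -23.2 kcal/mol, 40%; 158 steps of the kind a loss of carbon monoxide from a furan-2,3-dione to an alpha-oxoketene: +18.8 kcal/mol, 69%. Within 5 points of the median of this step's class: there lie eight of ten or more of its steps, and so much a next step of the class has to allow for; less far the more downhill that next step is. At the more reliable ωB97M-V/def2-TZVP the median reaction energy for the Wolff rearrangement would be about -33 kcal/mol in place of -23.2 kcal/mol.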